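Start with the drawing, `CC(=O)O[C:3]([CH2:4][O:8][CH:5]=[CH2:2])=[CH2:7]`, and look at which groups sit on or next to the reacting atoms. What do you see on C3? You see the ester group, bound through its single-bonded oxygen, and it is the one substituent on the whole reacting framework. C3 is doubly bonded to C7, a methylene end, and singly bonded to C4, a methylene carbon that carries O8. O8 is bonded to C5, which bears one hydrogen and is doubly bonded to C2, the other methylene end. So you can walk round six atoms: C2, C5, O8, C4, C3, C7.

Now ask what has to change. C2-C7 forms and O8-C4 breaks. C5-O8 rises to a double bond and C4-C3 rises to a double bond, while C2-C5 drops to a single bond and C3-C7 drops to a single bond. The whole change is `CC(=O)O[C:3]([CH2:4][O:8][CH:5]=[CH2:2])=[CH2:7]>>CC(=O)O[C:3](=[CH2:4])[CH2:7][CH2:2][CH:5]=[O:8]`, with `C=C(CCC=O)OC(C)=O` as the product.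

Where is the fork, then? Both paths make and break exactly these bonds. They differ by name and shape: at the transition state the six reacting atoms form a boat on one path and a chair on the other.

Which shape would you bet on from the structures alone? The forecaster reasoned that a chair would keep the partial bonds staggered. It reasoned that a boat would set the two fragments face to face and eclipse their pi systems across the ring, and, mistakenly, that hydrogens on C5 and C4 would point toward each other; in a boat C5 in fact faces C3, which bears no hydrogen. The forecaster assumed that neither terminus would bring a penalty specific to the chair. The forecaster judged that the ester group on C3 would stay clear of the other fragment in both shapes and would not discriminate strongly between them. The forecaster expected that the chair path would have the lower barrier, and that the gap would be a margin typical of unsubstituted termini.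

What follows is electronic energy at ωB97M-V/def2-TZVP on geometries from B3LYP-D3(BJ)/def2-SVP in the gas phase wherever nothing else is named, with each barrier counted from the reactant at its lowest located minimum. On the two barriers, the blind forecast that the chair path would have the lower barrier holds: the barrier in electronic energy above the reactant at its lowest located minimum at ωB97M-V/def2-TZVP//B3LYP-D3(BJ)/def2-SVP in the gas phase on the boat path, 37.9 kcal/mol, is higher than that on the chair path, 35.0 kcal/mol. The blind forecast of 5.0 kcal/mol for the gap by which the chair path would lie below the other, both barriers taken in electronic energy above the reactant at its lowest located minimum at ωB97M-V/def2-TZVP//B3LYP-D3(BJ)/def2-SVP in the gas phase, came out 2.1 kcal/mol too large.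

How do the two paths stand, then? The barrier in electronic energy above the reactant at its lowest located minimum at ωB97M-V/def2-TZVP//B3LYP-D3(BJ)/def2-SVP in the gas phase of the chair path lies 2.9 kcal/mol below that of the boat path, and the chair path is favoured over the boat path, of the paths computed.

What do the two transition states look like? Charges are IAO charges and bond orders are Wiberg bond orders in the IAO basis, at B3LYP-D3(BJ)/def2-SVP. The transition state is central in both paths. Take the boat path: it shows a synchronicity of 0.72 at the boat transition state, and O8-C4 is further along than C2-C7 at the boat transition state. Now turn to the chair path, which shows a synchronicity of 0.77 at the chair transition state; at the chair transition state, O8-C4 is further along than C2-C7.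

What do the two paths share? The two paths are about the same in the mean share of their change in bond order that the two forming and breaking bonds have made, the charge on O8, the charge on C4 and the charge on C7, all at the transition state. And what sets them apart? Look at C2, one end of the forming bond to C7: the charge on C2 at the boat transition state, -0.33 e, is more negative than that at the chair transition state, -0.30 e.

What about the product side of the two paths? The reaction energy in electronic energy between the separate, relaxed molecules of the two sides at ωB97M-V/def2-TZVP//B3LYP-D3(BJ)/def2-SVP in the gas phase on the boat path, -18.2 kcal/mol, and that on the chair path, -18.2 kcal/mol, are about the same.

Last, you can set a second pair of barriers beside the first: the barrier in electronic energy above the reactant at its lowest located minimum at B3LYP-D3(BJ)/def2-SVP in the gas phase on the chair path, 29.5 kcal/mol, is lower than that on the boat path, 32.1 kcal/mol.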